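Bonds to sort out for this step, as drawn in `C[C:5]1(C)[CH:7]=[CH:9][CH:3]=[C:2](c2cccc(Cl)c2)[S:1]1>>C[C:5](C)=[CH:7]/[CH:9]=[CH:3]\[C:2](c1cccc(Cl)c1)=[S:1]`: S1-C5 breaks, and no new bond forms between atoms that start apart. Everything else is a change of order between atoms that stay bonded.

Walking around the ring of the left-hand structure from sulfur: S1 is bonded to C2 and C5, C2 to C3, C3 to C9, C9 to C7 and C7 to C5, which makes a ring of six atoms. C5 is the saturated ring carbon and carries the two methyl groups. C2 carries the chlorophenyl ring. The double bonds drawn in the ring are C7-C9 and C3-C2.

On the right-hand side, the same atoms form a chain in the same sequence, with S1 and C5 as its two ends. S1-C2 rises to a double bond. C5-C7 rises to a double bond. C9-C3 rises to a double bond. C7-C9 drops to a single bond. C3-C2 drops to a single bond.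

The step drawn here, read from left to right, is a six-electron ring opening of a 2H-thiopyran, in which the bond from sulfur to the saturated ring carbon breaks, to an open-chain thiocarbonyl compound with a cis middle double bond.

The saddle point and the minima on both sides were optimised at B3LYP-D3(BJ)/def2-SVP, and every other level here is a single point on those geometries. How high is the saddle point at the geometry's own level? What does each of the other levels give for it? And where does the open chain lie against the ring at each of them?

Energies are given in electronic energy at B3LYP-D3(BJ)/def2-SVP in the gas phase, unless something else is named, and a barrier is counted from the reactant at its lowest located minimum. Opening the ring takes a barrier of 23.7 kcal/mol in electronic energy above the reactant at its lowest located minimum at B3LYP-D3(BJ)/def2-SVP in the gas phase.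

Now the single points, one functional at a time, one basis set after the other. The first of them comes to a barrier of 29.4 kcal/mol in electronic energy above the reactant at its lowest located minimum at ωB97X-D/def2-SVP//B3LYP-D3(BJ)/def2-SVP in the gas phase. Changing the basis set gives a barrier of 30.3 kcal/mol in electronic energy above the reactant at its lowest located minimum at ωB97X-D/def2-TZVP//B3LYP-D3(BJ)/def2-SVP in the gas phase. The third level, with another functional, gives a barrier of 31.6 kcal/mol in electronic energy above the reactant at its lowest located minimum at ωB97M-V/def2-TZVP//B3LYP-D3(BJ)/def2-SVP in the gas phase.

Now the other end of the path, the open chain set against the ring. The geometry's own level has a 12.1 kcal/mol reaction energy in electronic energy between the separate, relaxed molecules of the two sides at B3LYP-D3(BJ)/def2-SVP in the gas phase. The first single point has a 15.5 kcal/mol reaction energy in electronic energy between the separate, relaxed molecules of the two sides at ωB97X-D/def2-SVP//B3LYP-D3(BJ)/def2-SVP in the gas phase. The second has a 15.0 kcal/mol reaction energy in electronic energy between the separate, relaxed molecules of the two sides at ωB97X-D/def2-TZVP//B3LYP-D3(BJ)/def2-SVP in the gas phase. The third has a 17.7 kcal/mol reaction energy in electronic energy between the separate, relaxed molecules of the two sides at ωB97M-V/def2-TZVP//B3LYP-D3(BJ)/def2-SVP in the gas phase.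

Back to the saddle point for the shifts, in the same order of levels. Taking the first single point, set against B3LYP-D3(BJ)/def2-SVP, ωB97X-D/def2-SVP//B3LYP-D3(BJ)/def2-SVP raises the barrier, counted from the reactant at its lowest located minimum, by 5.7 kcal/mol, both in electronic energy in the gas phase. With the second, set against B3LYP-D3(BJ)/def2-SVP, ωB97X-D/def2-TZVP//B3LYP-D3(BJ)/def2-SVP raises the barrier, counted from the reactant at its lowest located minimum, by 6.6 kcal/mol, both in electronic energy in the gas phase. And for the third, set against B3LYP-D3(BJ)/def2-SVP, ωB97M-V/def2-TZVP//B3LYP-D3(BJ)/def2-SVP raises the barrier, counted from the reactant at its lowest located minimum, by 7.9 kcal/mol, both in electronic energy in the gas phase.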